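In `CC(C)(C)[N+:7](=[CH2:1])[O-:4].OC[C:5]#[CH:9]>>CC(C)(C)[N:7]1[CH2:1][C:5](CO)=[CH:9][O:4]1` you have two bonds to make, C1-C5 and O4-C9, and no bond that breaks outright. As drawn, from left to right, this step is a 1,3-dipolar cycloaddition of a nitrone to an alkyne.

Let us read the left side. What does the nitrone hold? Its nitrogen, N7, has a double bond to the methylene carbon C1 and a single bond to the oxygen O4, and its third group is a tert-butyl group. N7 carries a formal positive charge, O4 a formal negative one. C1 bears two hydrogens, and O4 bears no other group.

Now the second molecule. It is a terminal alkyne, with C5 and C9 joined by a triple bond. C9 is the end of the chain and bears one hydrogen. C5 bears a hydroxymethyl group.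

Which end goes to which? Read the labels on the right side. The methylene carbon C1 joins C5, the alkyne carbon with the hydroxymethyl group, and O4 joins C9, the alkyne carbon with the hydrogen.

What becomes of the bonds already there? C1-N7 drops to a single bond, and C5-C9 drops to a double bond. N7-O4 is drawn as a single bond on both sides. The formal charges on N7 and O4 are gone in the product, where N7 has three single bonds: to the tert-butyl group, to C1 and to O4.

And what do you get? The product holds a ring of five atoms, which you can walk around from N7 to C1, on to C5 and C9, then to O4 and back to N7. The tert-butyl group stays on N7, the hydroxymethyl group stays on C5, C9 keeps its hydrogen and C1 keeps its two hydrogens. The double bond of the ring lies between C5 and C9, with the methylene carbon C1 on one side of it and the oxygen O4 on the other.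

What lies between the two sides? At the saddle point the reacting atoms form a ring of five atoms.

At B3LYP-D3(BJ)/def2-SVP in the gas phase: electronic energies, counted from the complex of the two partners; a bond's progress is the share made of its change in Wiberg bond order between the path's two ends. 15.5 kcal/mol up to the saddle point, -42.0 kcal/mol from end to end of the path. At the saddle point C1-C5 measures 2.17 Å (bond order 0.35) and O4-C9 measures 2.09 Å (bond order 0.34). 32%: so far, on the mean, the two forming bonds have come at the saddle point; over 223 steps of the class, computed alike, the median is 31%, and the middle eight tenths run from 28% to 33%: this step lies at the upper edge of that span, within a point of its end. Of these steps the half with a reaction energy of -43.3 kcal/mol or under has its saddle points at a median of 29%, the other half at 32%: in this class the bonds have come less far at the saddle points of the more downhill steps; this step is of the less downhill half. Three classes, computed alike and ordered by their median reaction energies, each with that median and, behind it, the median of how far the bonds have come at its saddle points: this step's own class, 223 steps: -43.3 kcal/mol, 31%; 174 steps of the kind a 6 pi electrocyclic ring closure: -22.7 kcal/mol, 40%; 90 steps of the kind a retro-Diels-Alder loss of an alkyne from a 7-oxanorbornadiene to a furan: +11.2 kcal/mol, 60%. In this step's class the bonds have come within 3 points of the class's median in eight of ten or more of the steps: so much to allow for on a next step of the class; less far the more downhill that next step is.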